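Two new bonds have to be made in `CS(=O)(=O)[N:8]=[N+:7]=[N-:3].O=C(C(F)(F)F)[CH:6]=[CH2:5]>>CS(=O)(=O)[N:8]1[N:7]=[N:3][CH2:5][C@@H:6]1C(=O)C(F)(F)F`: N8-C6 and N3-C5. Nothing is drawn as broken outright, yet N8-N7 drops to a single bond and C6-C5 drops to a single bond. N8 carries the methanesulfonyl group, C6 carries the trifluoroacetyl group, and C5 is the methylene end of the alkene. The ring that closes holds five atoms: N8, N7, N3, C5 and C6.

The step drawn here, read from left to right, is a 1,3-dipolar cycloaddition of an azide to an alkene.

How high is the barrier of this step, and does that question have one answer? Which number belongs to which kind of energy, which level and which medium? The level is ωB97M-V/def2-TZVP//B3LYP-D3(BJ)/def2-SVP in the gas phase, the energies are given in electronic energy and a barrier is counted from the separated molecules, unless something else is named. The calculation gives the step a barrier of 19.6 kcal/mol at ωB97M-V/def2-TZVP//B3LYP-D3(BJ)/def2-SVP in the gas phase, in electronic energy, above the separated molecules.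

What happens when the vibrations of the molecules enter? With the zero-point term, the step has a barrier of 21.0 kcal/mol at ωB97M-V/def2-TZVP//B3LYP-D3(BJ)/def2-SVP in the gas phase, in electronic energy with zero-point energy, above the separated molecules. At B3LYP-D3(BJ)/def2-SVP in the gas phase, electronic energy with zero-point energy in place of electronic energy raises the barrier, counted from the separated molecules, by 1.4 kcal/mol.

And the enthalpy? The enthalpy of activation is the difference in heat content between the saddle point and the separated molecules, with zero-point and thermal vibrational energy included. The same saddle point now shows a barrier of 20.2 kcal/mol at ωB97M-V/def2-TZVP//B3LYP-D3(BJ)/def2-SVP in the gas phase, in enthalpy, above the separated molecules. At B3LYP-D3(BJ)/def2-SVP in the gas phase, enthalpy in place of electronic energy moves the barrier, counted from the separated molecules, by 0.6 kcal/mol: the two values count as about the same.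

What does free energy make of the step? Here the step carries a barrier of 35.3 kcal/mol at ωB97M-V/def2-TZVP//B3LYP-D3(BJ)/def2-SVP in the gas phase, in free energy (harmonic, 1 atm), above the separated molecules. At B3LYP-D3(BJ)/def2-SVP in the gas phase, free energy (harmonic, 1 atm) in place of electronic energy raises the barrier, counted from the separated molecules, by 15.7 kcal/mol.

Two choices inside the free energy remain open, the low modes and the standard state. Treating the low modes after Grimme gives a barrier of 35.6 kcal/mol at ωB97M-V/def2-TZVP//B3LYP-D3(BJ)/def2-SVP in the gas phase, in free energy (low modes after Grimme, 1 atm), above the separated molecules. A change of standard state gives a barrier of 33.4 kcal/mol at ωB97M-V/def2-TZVP//B3LYP-D3(BJ)/def2-SVP in the gas phase, in free energy (harmonic, 1 M), above the separated molecules. With both changes in place, the step has a barrier of 33.7 kcal/mol at ωB97M-V/def2-TZVP//B3LYP-D3(BJ)/def2-SVP in the gas phase, in free energy (low modes after Grimme, 1 M), above the separated molecules.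

What do other levels make of the same geometries? With the saddle point and the minima on both sides kept as optimised at B3LYP-D3(BJ)/def2-SVP, the barrier in electronic energy above the separated molecules in the gas phase comes to 11.0 kcal/mol at B3LYP-D3(BJ)/def2-SVP, 21.7 kcal/mol at M06-2X/def2-TZVP, 10.8 kcal/mol at PBE0-D3(BJ)/def2-SVP, 15.9 kcal/mol at PBE0-D3(BJ)/def2-TZVP and 19.6 kcal/mol at ωB97M-V/def2-TZVP.

How far does each stand from the level that produced the geometries? Taking them in turn, set against B3LYP-D3(BJ)/def2-SVP, PBE0-D3(BJ)/def2-SVP//B3LYP-D3(BJ)/def2-SVP moves the barrier, counted from the separated molecules, by 0.2 kcal/mol: the two values count as about the same; both barriers are in electronic energy in the gas phase. Next, set against B3LYP-D3(BJ)/def2-SVP, PBE0-D3(BJ)/def2-TZVP//B3LYP-D3(BJ)/def2-SVP raises the barrier, counted from the separated molecules, by 4.9 kcal/mol; both barriers are in electronic energy in the gas phase. Last in the row, set against B3LYP-D3(BJ)/def2-SVP, M06-2X/def2-TZVP//B3LYP-D3(BJ)/def2-SVP raises the barrier, counted from the separated molecules, by 10.7 kcal/mol; both barriers are in electronic energy in the gas phase.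

What does a continuum around the molecules do to the barrier? For the first of two solvents, going from the gas phase to a conductor-like polarizable continuum model of toluene at B3LYP-D3(BJ)/def2-SVP, in electronic energy, raises the barrier, counted from the separated molecules, by 1.8 kcal/mol, and going from the gas phase to the SMD (solvation model based on density) continuum model of toluene at B3LYP-D3(BJ)/def2-SVP, in electronic energy, moves the barrier, counted from the separated molecules, by 0.4 kcal/mol: the two values count as about the same. For the second, going from the gas phase to a conductor-like polarizable continuum model of acetonitrile at B3LYP-D3(BJ)/def2-SVP, in electronic energy, raises the barrier, counted from the separated molecules, by 3.2 kcal/mol, and going from the gas phase to the SMD (solvation model based on density) continuum model of acetonitrile at B3LYP-D3(BJ)/def2-SVP, in electronic energy, raises the barrier, counted from the separated molecules, by 1.5 kcal/mol.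

Where does the step lead, once the five-membered ring of `CS(=O)(=O)N1N=NC[C@@H]1C(=O)C(F)(F)F` is closed? The path shows a -14.5 kcal/mol reaction energy at B3LYP-D3(BJ)/def2-SVP in the gas phase, in electronic energy, between the minima at the two ends of the path. The step has a -19.7 kcal/mol reaction energy at ωB97M-V/def2-TZVP//B3LYP-D3(BJ)/def2-SVP in the gas phase, in electronic energy, between the minima at the two ends of the path.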